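Take a look at this step with me: `C[c:7]1c/[c:4]1=[N:1]/[C:2](C)(C)[CH3:8]>>C[C:2](C)=[CH2:8].C/[CH:7]=C/[C:4]#[N:1]`.

The forecaster thought of a fragmentation in one cyclic shift on seeing these structures, with a ring of six atoms built from C8, C2, N1, C4, C7 and H8. You can read the changes straight off the drawing. C7-H8 forms, while C8-H8, C2-N1 and C4-C7 break. The ring of the reactant opens, C2 and C8 end up as the double bond of the alkene, and C4 and N1 end up as the cyano group.

How high should such a step be? The forecaster reasoned that the ring with its double bond would give up energy directly at the transition state. It argued that the cyano group would be a very stable sink for the electron pair left on nitrogen. It also thought that the new alkene at C7 would gain from conjugation with that group. The forecaster judged two things costly: breaking a carbon-nitrogen sigma bond to a tertiary carbon and stretching a carbon-hydrogen bond of an unactivated methyl. The forecaster concluded that the barrier should stand under that of an ordinary fragmentation of this kind.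

And the geometry? The forecaster reasoned that the cleavage of C2-N1 and the cation-like character arising at C2 should drive the process, so that bond should be markedly stretched. The transfer of H8 was thought to be partway along, with C8-H8 clearly lengthened.

Where should the saddle point lie on the path? The forecaster argued that the ring opening would pull it toward the reactants, while the carbon-nitrogen cleavage would need to be advanced. It concluded that the balance would land the transition state in the middle of the path.

Now to the calculation, where barriers are counted from the minimum at the reactant end of the path; unless something else is named they are given in electronic energy, in the gas phase, at B3LYP-D3(BJ)/def2-SVP. How high is the step, then? The climb comes out as a barrier of 42.7 kcal/mol in electronic energy above the minimum at the reactant end of the path at B3LYP-D3(BJ)/def2-SVP in the gas phase. The blind forecast of 37.0 kcal/mol for the barrier in electronic energy above the minimum at the reactant end of the path at B3LYP-D3(BJ)/def2-SVP in the gas phase lies 5.7 kcal/mol under the calculated value. And the overall balance of the step? You get a -26.6 kcal/mol reaction energy in electronic energy between the minima at the two ends of the path at B3LYP-D3(BJ)/def2-SVP in the gas phase.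

Now look at the saddle point itself, which carries a single imaginary frequency of 619i cm-1. Start with the hydrogen on its way out. The calculation starts from C8-H8 measuring 1.10 Å at the reactant end of the path and arrives at C8-H8 measuring 1.23 Å at the transition state. The forecast of 1.35 Å for C8-H8 is 0.12 Å longer than the calculated value.

Next, the bond to nitrogen. The optimised structure takes you from C2-N1 measuring 1.47 Å at the reactant end of the path to C2-N1 measuring 1.84 Å at the transition state. The forecast of 2.05 Å for C2-N1 is 0.21 Å longer than the calculated value.

What about the other two bonds? The ring bond runs from C4-C7 measuring 1.45 Å at the reactant end of the path to C4-C7 measuring 2.15 Å at the transition state. For the receiving carbon, the path runs from C7-H8 measuring 1.68 Å to C7-H8 measuring 1.10 Å at the product end of the path. Across the moving hydrogen, C8-H8 at the transition state, 1.23 Å, is shorter than C7-H8, 1.68 Å.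

Which motions make up the imaginary mode? Of the stretching of the four forming and breaking bonds in the imaginary mode, C7-H8 makes up 50%, and of the stretching of the four forming and breaking bonds in the imaginary mode, C4-C7 makes up 1%.

Now a word on terms: the bond orders are of Wiberg's kind, in the IAO basis and the charges are IAO charges. Does the path have any intermediate stop? The path runs in one stage. As for the sequence, along the path C4-C7 changes before C8-H8, and along the path C8-H8 and C7-H8 change together.

So how far has each bond come at the saddle point? C4-C7 stands at 78% of its change in bond order at the transition state, and C2-N1 stands at 48% of its change in bond order. On the hydrogen's side, C8-H8 stands at 33% of its change in bond order, and C7-H8 stands at 30% of its change in bond order. On average the four forming and breaking bonds stand at 47% of their change in bond order, with a synchronicity of 0.78 at the transition state. The blind forecast that the transition state would be central holds: the saddle point is central.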